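What does a reader have who sees only the two drawn molecules? The forecaster thought at once of a three-atom dipole meeting an alkene, with a five-membered ring as the outcome. The forecaster reasoned that the two ends of the dipole are unequal. The bare methylene end was expected to keep its share of negative charge, while the end with the cyano group was expected to have its charge drawn off. For the acrylate the forecaster argued that the terminal carbon should be the electrophilic site. The methylene end should therefore reach that terminal carbon readily, and the bond between them was expected to be the tighter one at the saddle point. The bond between the two substituted carbons was expected to be the longer one. On the barrier, the forecaster reasoned that the orbital gap should be small, and it reasoned that the cyano group would temper the nucleophilicity of the dipole. The forecaster thought that the exo, s-trans arrangement would offer no helpful contact between the ester and the dipole nitrogen. With both new bonds still long, the saddle point should lie early on the path.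

Before any of this is tested the names have to be fixed: partner A is `[CH2-:2]/[N+:6](C)=[CH:8]\C#N`, which bears C2, N6 and C8, and partner B is `[CH2:9]=[CH:1]C(=O)OC`, which bears C1 and C9. The whole step, with its labels, is `C/[N+:6]([CH2-:2])=[CH:8]/C#N.COC(=O)[CH:1]=[CH2:9]>>COC(=O)[C@H:1]1[C@@H:8](C#N)[N:6](C)[CH2:2][CH2:9]1`. As drawn, C8-C1 forms and C2-C9 forms, and the nitrogen ends up in a saturated ring of five atoms.

What must be known before anything else? The geometry of the saddle point. How wide is the gap between the two substituted carbons? The optimised structure has a C8-C1 distance of 2.69 Å at the transition state. On this distance, the forecast of 2.58 Å for C8-C1 came out 0.11 Å too short, which counts as a hit. And at the methylene end? There the same structure shows a C2-C9 distance of 2.28 Å. The forecast of 2.22 Å for C2-C9 came out 0.06 Å too short, which counts as a hit. For scale, the ring at the end of the path has a C8-C1 distance of 1.59 Å at the product end of the path and a C2-C9 distance of 1.55 Å.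

A length alone does not say how much bonding there is. A definition is needed here: by bond order is meant the Wiberg bond order in the IAO basis, by charge the IAO charge, at B3LYP-D3(BJ)/def2-SVP. With that settled, the bond order of C8-C1 at the transition state, 0.17, is smaller than that of C2-C9, 0.31. Measured against the product, C8-C1 has covered 16% of the way to its product bond order at the transition state, and C2-C9 has covered 28% of the way to its product bond order. What of the bonds that were multiple at the start? The calculation finds C1-C9 with a bond order of 1.61 at the transition state and C2-N6, drawn single but partly double by resonance, with a bond order of 1.36. Does the path pause anywhere? In the calculation, along the path the bonds change in one stage. Then on average the two forming bonds stand at 22% of their change in bond order at the transition state. As to where the saddle point lies, the blind forecast that the transition state would be early holds: the transition state is early.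

Which pair of frontier orbitals is close? In the computed orbital energies, the gap from the HOMO of partner A to the LUMO of partner B at B3LYP-D3(BJ)/def2-SVP, 3.8 eV, is smaller than the gap from the HOMO of partner B to the LUMO of partner A at B3LYP-D3(BJ)/def2-SVP, 6.2 eV.

Now the energies, and a convention has to come ahead of them: energies are given in enthalpy at ωB97M-V/def2-TZVP//B3LYP-D3(BJ)/def2-SVP in the gas phase, unless something else is named, and a barrier is counted from the separated molecules. What does it cost to bring each molecule into shape? Here the electronic distortion energy of partner A at B3LYP-D3(BJ)/def2-SVP in the gas phase, 6.9 kcal/mol, is larger than that of partner B, 4.3 kcal/mol. What is returned when the two bent molecules meet? The 6.9 kcal/mol of electronic energy to distort partner A, the 4.3 kcal/mol of electronic energy to distort partner B and the electronic interaction energy of -16.8 kcal/mol between them add up to the barrier of -5.6 kcal/mol in electronic energy above the separated molecules at B3LYP-D3(BJ)/def2-SVP in the gas phase. How much does ring closure release? The two sides are linked by a reaction energy in enthalpy between the separate, relaxed molecules of the two sides at ωB97M-V/def2-TZVP//B3LYP-D3(BJ)/def2-SVP in the gas phase that comes to -59.4 kcal/mol. How high, finally, is the saddle point itself? The answer is a barrier of -0.2 kcal/mol in enthalpy above the separated molecules at ωB97M-V/def2-TZVP//B3LYP-D3(BJ)/def2-SVP in the gas phase. Regarding that height, the blind forecast of 9.5 kcal/mol for the barrier in enthalpy above the separated molecules at ωB97M-V/def2-TZVP//B3LYP-D3(BJ)/def2-SVP in the gas phase came out 9.7 kcal/mol too high. The path computed for this step runs through the exo saddle point.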